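A: Here is the step as drawn: `c1(c(Cl)c(c(Cl)c[c:7]1)Cl)N(C[CH:8]=[CH2:5])C(=O)CSC(N(Cc1ccccc1)Cc1ccccc1)=S>>c1cccc(CN(C(SCC(=O)N2c3[c:7]([CH2:5][CH:8]C2)cc(Cl)c(c3Cl)Cl)=S)Cc2ccccc2)c1`. One bond forms, C5-C7, and C5-C8 drops to a single bond. Nothing breaks.

B: What are those three atoms in the reactant?

A: C7 is the radical centre, a carbon of the benzene ring that carries no hydrogen. One neighbour bears the amide nitrogen, the other bears a hydrogen, and the other three ring carbons carry chlorine. C8 and C5 are the two alkene carbons of the allyl group on that nitrogen, and C5 is the terminal methylene.

The drawing shows an attack of an aryl radical on an allyl group that closes a six-membered ring.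

B: Which atoms make up the new ring in the product?

A: The nitrogen, its methylene, the two former alkene carbons and two benzene carbons.

B: Where is the unpaired electron in the product?

A: On C8, which is bonded to that methylene and to C5. The sulfur-bearing arm on the carbonyl carbon, with its two benzyl groups, carries no drawn change.

B: So how long are the two bonds at the saddle point? And what is the alkene bond to begin with?

A: The computation yields C5-C8 of length 1.32 Å at the path's start. Next to that stands C5-C7 measuring 2.36 Å at the transition state, with C5-C8 measuring 1.34 Å at the transition state.

B: And the finished ring?

A: There we find C5-C7 at 1.51 Å at the end of the path and C5-C8 measuring 1.49 Å at the product end.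

B: How large is the barrier?

A: For the energies, the measure is gas-phase free energy (low modes after Grimme, at 298 K and 1 atm), from the minimum on the reactant side. A neural network potential named OrbMol v2 gave the coordinates and energies. The computation returns a barrier of 4.3 kcal/mol. The barrier is that of one starting conformer.

B: And the balance between the two sides?

A: The closure has a reaction energy that comes to -39.1 kcal/mol from start to end of the path. The potential approximates ωB97M-V in def2-TZVPD.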